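`N[CH:8]=[O:9].C=C(C)[CH:7](C)[NH2:4]`

Groups first: in formamide an amino group sits on the carbonyl carbon C8, whose double bond goes to O9, and in the amine C7 carries a methyl group, an isopropenyl group, H7 and the nitrogen N4, which bears H4 and one further hydrogen. The reaction as drawn: `N[CH:8]=[O:9].C=C(C)[CH:7](C)[NH2:4]>>N[CH2:8][OH:9].[H]/[N:4]=[C:7](\C)C(=C)C`. The class of this step gathers steps that start from two molecules, drawn from a public data set and recomputed alike, in each of which, as here, a carbon-hydrogen bond forms, a hydrogen-oxygen bond forms, a carbon-hydrogen bond breaks, a hydrogen-nitrogen bond breaks, a carbon-nitrogen single bond becomes a double bond and a carbon-oxygen double bond becomes a single bond. The sorting looks at the changing bonds and at which of them share an atom, at nothing beyond in the molecules; the members hold up to 9 non-hydrogen atoms. Both hydrogens that change place come from the amine, from two atoms bonded to each other. H7 passes from C7 to C8: the H7-C7 bond breaks and the C8-H7 bond forms. H4 passes from N4 to O9: the H4-N4 bond breaks and the O9-H4 bond forms. At the saddle point the reacting atoms form a ring of six atoms: C7, H7, C8, O9, H4 and N4, in that order. The C7-N4 bond rises to a double bond, and the C8-O9 bond drops to a single bond. New in the products: C8 in aminomethanol now bears two hydrogens besides the amino group and O9, and O9 is a hydroxyl oxygen; C7 in the imine bears no hydrogen, and N4 bears one. The geometries come from B3LYP-D3(BJ)/def2-SVP; the barriers, electronic energies in the gas phase, count from the separated molecules. This step's barrier is 36.5 kcal/mol at B3LYP-D3(BJ)/def2-SVP and 47.0 kcal/mol at ωB97M-V/def2-TZVP: it moves by +10.5 kcal/mol. Its class, 47 steps computed alike, has a median of +9.7 kcal/mol for that change, with eight of ten from +8.6 kcal/mol to +10.5 kcal/mol: this step lies at the upper edge of that span. What carries over to a next step computed alike is the barrier at B3LYP-D3(BJ)/def2-SVP plus the class's median, with an allowance of 1.1 kcal/mol, as an estimate of the barrier at ωB97M-V/def2-TZVP: eight of ten or more of the counted steps lay inside. With nothing added this step's barriers at B3LYP-D3(BJ)/def2-SVP and at ωB97M-V/def2-TZVP lie 10.5 kcal/mol apart; with the median added the sum reads 46.2 kcal/mol and misses by 0.8 kcal/mol: within the allowance. This step belongs to the 47 steps counted.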